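I start with what is drawn. One reactant is `CC(=O)[N-:1][N+:3](C)=[CH2:7]`. N1 carries the negative formal charge and an acetyl group. N3 carries the positive formal charge and a methyl group. C7 is a methylene end, joined to N3 by a double bond. The three atoms N1, N3 and C7 stand in a row.

The other reactant is `CS(=O)(=O)/[CH:9]=[CH:4]/C`. C9 bears the methylsulfonyl group. C4 bears a methyl group. The two carbons share a double bond, drawn trans.

Now the product, `CC(=O)[N:1]1[N:3](C)[CH2:7][C@H:4](C)[C@H:9]1S(C)(=O)=O`. It holds a five-membered ring. I trace it atom by atom: N1, N3, C7, C4, C9, and back to N1. So I can list the changes. C7-C4 forms. N1-C9 forms. C7-N3 drops to a single bond. C4-C9 drops to a single bond. The sulfonyl carbon ends up next to the acylated nitrogen, and the two methyl-bearing positions, C4 and N3, are separated by the methylene carbon. The calculated transition state has the endo shape.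

That leaves my questions. How high is the barrier? Where on the path does the transition state lie? Do the two new bonds change together or one after the other? And where does the energy end up once the ring is closed?

I need conventions before I take any number. For the energies: unless something else is named, an energy here is an electronic energy at B3LYP-D3(BJ)/def2-SVP in the gas phase, and a barrier is counted from the complex of the two partners. For the bonds: bond orders are Wiberg bond orders in the IAO basis.

I begin at the reactant end and look at the two gaps that have to close, carbon to carbon and nitrogen to carbon. In the calculation, at 2% of the stretch of the path in which the bonds change the electronic energy at B3LYP-D3(BJ)/def2-SVP in the gas phase is 3.3 kcal/mol above the complex of the two partners, with C7-C4 at 2.75 Å (bond order 0.08), N1-C9 at 2.59 Å (0.08).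

Next I look for the top of the profile. Where is it? On the computed path, the transition state lies at 43% of the stretch of the path in which the bonds change. I want to see both gaps at that very place, side by side. There, at 43% of the stretch of the path in which the bonds change the electronic energy at B3LYP-D3(BJ)/def2-SVP in the gas phase is 8.8 kcal/mol above the complex of the two partners, with C7-C4 at 2.15 Å (bond order 0.40), N1-C9 at 2.27 Å (0.29).

How high is that, stated as a barrier? The path's own level yields a barrier of 8.8 kcal/mol in electronic energy above the complex of the two partners at B3LYP-D3(BJ)/def2-SVP in the gas phase. A second level, applied to the same geometries, yields a barrier of 14.0 kcal/mol in electronic energy above the complex of the two partners at ωB97M-V/def2-TZVP//B3LYP-D3(BJ)/def2-SVP in the gas phase.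

Now the sequence of the two new bonds. I ask it of the path as a whole. Along the path C7-C4 changes before N1-C9. I can pin this to positions on the path as well: C7-C4 is half changed at 48% of the stretch of the path in which the bonds change, and N1-C9 is half changed at 65% of that stretch.

Is there a resting place anywhere between the ends? The computed profile answers plainly: the path has a single stage.

Last, the product end. I look at the same two distances in the closed ring, and at the energy there. In the optimised path, at 100% of the stretch of the path in which the bonds change the electronic energy at B3LYP-D3(BJ)/def2-SVP in the gas phase is 23.8 kcal/mol below the complex of the two partners, with C7-C4 at 1.56 Å (bond order 0.95), N1-C9 at 1.58 Å (0.94).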